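In the reactant `N/[N:2]=[C:6](\O)[C:7](=O)O`, the carbon C6 carries a hydroxyl group and a double bond to N2, and it is joined by a single bond to C7, the carbon of a carboxylic acid group. N2 in turn bears an amino group. In the product `[H]/[O+]=[C-:6]/[N:2](N)[C:7](=O)O` the carboxylic acid group stands on N2, which keeps its amino group, while C6 is left with two neighbours only, N2 and its oxygen, and is drawn with a negative formal charge next to a positively charged oxygen. Two bonds change in this step: C7-N2 forms and C7-C6 breaks. The acid group thus moves from one atom to the atom next to it.

Two things remain open once the structures have been read. How high is the saddle point of such a shift above the reactant? And how does that number differ when other levels are applied to the same set of optimised structures? For all energies in this discussion, the level is B3LYP-D3(BJ)/def2-SVP in the gas phase and the energies are given in electronic energy, unless something else is named; a barrier is counted from the minimum at the reactant end of the path.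

On its own geometries, the step has a 67.2 kcal/mol barrier in electronic energy above the minimum at the reactant end of the path at B3LYP-D3(BJ)/def2-SVP in the gas phase. A single point with the dispersion term left out yields a 67.0 kcal/mol barrier in electronic energy above the minimum at the reactant end of the path at B3LYP/def2-SVP//B3LYP-D3(BJ)/def2-SVP in the gas phase. The next level in the series assigns the shift of the acid group a 64.9 kcal/mol barrier in electronic energy above the minimum at the reactant end of the path at M06-2X/def2-TZVP//B3LYP-D3(BJ)/def2-SVP in the gas phase. The fourth and final level of the series returns a 64.5 kcal/mol barrier in electronic energy above the minimum at the reactant end of the path at ωB97M-V/def2-TZVP//B3LYP-D3(BJ)/def2-SVP in the gas phase.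

The energy of the product end is a separate matter. The calculation finds a reaction energy in electronic energy between the minima at the two ends of the path at B3LYP-D3(BJ)/def2-SVP in the gas phase that comes to 35.3 kcal/mol. With the dispersion term removed the step has a reaction energy in electronic energy between the minima at the two ends of the path at B3LYP/def2-SVP//B3LYP-D3(BJ)/def2-SVP in the gas phase that comes to 35.4 kcal/mol. The two remaining levels are taken in the same order as above, beginning with a reaction energy in electronic energy between the minima at the two ends of the path at M06-2X/def2-TZVP//B3LYP-D3(BJ)/def2-SVP in the gas phase that comes to 31.8 kcal/mol. The series closes with a reaction energy in electronic energy between the minima at the two ends of the path at ωB97M-V/def2-TZVP//B3LYP-D3(BJ)/def2-SVP in the gas phase that comes to 31.0 kcal/mol.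

What is left is the set of shifts against the level of the geometries. As to dispersion, at B3LYP-D3(BJ)/def2-SVP, in electronic energy, the D3(BJ) dispersion term moves the barrier, counted from the minimum at the reactant end of the path, by 0.2 kcal/mol, which counts as about the same. For the next level, in electronic energy in the gas phase, the change from B3LYP-D3(BJ)/def2-SVP to M06-2X/def2-TZVP//B3LYP-D3(BJ)/def2-SVP lowers the barrier, counted from the minimum at the reactant end of the path, by 2.4 kcal/mol. Finally, in electronic energy in the gas phase, the change from B3LYP-D3(BJ)/def2-SVP to ωB97M-V/def2-TZVP//B3LYP-D3(BJ)/def2-SVP lowers the barrier, counted from the minimum at the reactant end of the path, by 2.7 kcal/mol.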